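Before any number, look at what the drawing itself says: `CO[C:5]1=[C:2](OC(C)=O)[CH2:4][N:9]=[N:8][CH2:3]1>>CO[C:5]([C:2](OC(C)=O)=[CH2:4])=[CH2:3].[N:9]#[N:8]`. The ring as drawn has six atoms: C5, C2, C4, N9, N8 and C3. C5 carries a methoxy group and C2 carries an acetoxy group, and these two carbons share the ring double bond. C3 and C4 are methylene carbons, each joined to one nitrogen of the azo unit; C3 stands next to the methoxy-bearing carbon, and C4 next to the acetoxy-bearing carbon.

What must change to get from left to right? C4-N9 breaks and C3-N8 breaks. N8-N9 rises to a triple bond, and the two nitrogens leave as dinitrogen. C4-C2 rises to a double bond, C5-C3 rises to a double bond, and C2-C5 drops to a single bond.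

As drawn, from left to right, this step is a retro-Diels-Alder loss of dinitrogen from a 3,6-dihydropyridazine to a diene.

The drawing names the bonds, but can it give a height? For that a calculation is needed, and a height belongs to the level that produced it. The saddle point and the minima on both sides were optimised at B3LYP-D3(BJ)/def2-SVP in gas phase; every other level is a single point on those geometries. Unless something else is named, an energy here is an electronic energy at B3LYP-D3(BJ)/def2-SVP in the gas phase, and a barrier is counted from the reactant at its lowest located minimum.

So a sceptic has two things to ask. What does each other level do to the barrier, and what barrier stands at each level?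

The first check stays on the same basis set: going from B3LYP-D3(BJ)/def2-SVP to B3LYP/def2-SVP//B3LYP-D3(BJ)/def2-SVP, in electronic energy in the gas phase, moves the barrier, counted from the reactant at its lowest located minimum, by 0.4 kcal/mol, which counts as about the same. The next check changes the basis set: going from B3LYP-D3(BJ)/def2-SVP to B3LYP-D3(BJ)/def2-TZVP//B3LYP-D3(BJ)/def2-SVP, in electronic energy in the gas phase, lowers the barrier, counted from the reactant at its lowest located minimum, by 1.7 kcal/mol. Then comes a different functional: going from B3LYP-D3(BJ)/def2-SVP to PBE0-D3(BJ)/def2-SVP//B3LYP-D3(BJ)/def2-SVP, in electronic energy in the gas phase, raises the barrier, counted from the reactant at its lowest located minimum, by 3.8 kcal/mol. The last check is another functional again: going from B3LYP-D3(BJ)/def2-SVP to ωB97X-D/def2-SVP//B3LYP-D3(BJ)/def2-SVP, in electronic energy in the gas phase, raises the barrier, counted from the reactant at its lowest located minimum, by 5.5 kcal/mol.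

With the shifts known, what are the barriers themselves? Keeping the structures of the saddle point and of the minima on both sides as B3LYP-D3(BJ)/def2-SVP gave them, the barrier in electronic energy above the reactant at its lowest located minimum in the gas phase is 11.2 kcal/mol at B3LYP-D3(BJ)/def2-SVP, 11.7 kcal/mol at B3LYP/def2-SVP, 9.5 kcal/mol at B3LYP-D3(BJ)/def2-TZVP, 15.0 kcal/mol at PBE0-D3(BJ)/def2-SVP and 16.8 kcal/mol at ωB97X-D/def2-SVP.

One item remains open: what is the balance between the two sides of the step, the diene plus dinitrogen against the ring? At the level of the geometry, the calculation arrives at a reaction energy in electronic energy between the separate, relaxed molecules of the two sides at B3LYP-D3(BJ)/def2-SVP in the gas phase that comes to -35.1 kcal/mol. Next stands a reaction energy in electronic energy between the separate, relaxed molecules of the two sides at B3LYP/def2-SVP//B3LYP-D3(BJ)/def2-SVP in the gas phase that comes to -39.5 kcal/mol. The change of basis set brings a reaction energy in electronic energy between the separate, relaxed molecules of the two sides at B3LYP-D3(BJ)/def2-TZVP//B3LYP-D3(BJ)/def2-SVP in the gas phase that comes to -40.0 kcal/mol. For the two remaining levels the entries are a reaction energy in electronic energy between the separate, relaxed molecules of the two sides at PBE0-D3(BJ)/def2-SVP//B3LYP-D3(BJ)/def2-SVP in the gas phase that comes to -27.4 kcal/mol, and then a reaction energy in electronic energy between the separate, relaxed molecules of the two sides at ωB97X-D/def2-SVP//B3LYP-D3(BJ)/def2-SVP in the gas phase that comes to -32.5 kcal/mol.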